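Question: for the step `[H]/N=[C:7](/C)[CH:6](N)[C:1](=[O:3])[N:2]=[CH2:4]>>[H]/N=[C:7](/C)[N+:2](/[C:1]([O-:3])=[CH:6]/N)=[CH2:4]`, how far does the computed barrier differ from one level of theory to another when all levels share the same optimised structures?

Answer. Start with the reactant `[H]/N=[C:7](/C)[CH:6](N)[C:1](=[O:3])[N:2]=[CH2:4]` as drawn. C6 is a carbon with four single bonds: to a hydrogen, to an amino group, to the carbonyl carbon C1 and to the imine carbon C7. C7 itself carries a methyl group and a double bond to a nitrogen that bears one hydrogen. C1 is double-bonded to O3 and single-bonded to N2, and N2 is double-bonded to the terminal methylene carbon C4. In the product `[H]/N=[C:7](/C)[N+:2](/[C:1]([O-:3])=[CH:6]/N)=[CH2:4]` the imine carbon sits on nitrogen. The bond C6-C7 breaks and the bond C7-N2 forms, so the whole methyl-bearing imine group moves from C6 across C1 to N2. N2 then has three neighbours, C1, C4 and C7, and is drawn with a positive formal charge, while O3 is drawn with a negative one. C6-C1 rises to a double bond and C1-O3 drops to a single bond. The amino group stays on C6 throughout.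

The saddle point and the minima on both sides of it were optimised at B3LYP-D3(BJ)/def2-SVP in the gas phase; each further level is a single point on those structures. What does each of the further levels do to the barrier, and by how much? How high is the barrier at each level?

One convention comes in front of any energy: energies are given in electronic energy at B3LYP-D3(BJ)/def2-SVP in the gas phase, unless something else is named, and a barrier is counted from the minimum at the reactant end of the path.

The shifts come ahead of the barriers. Going from B3LYP-D3(BJ)/def2-SVP to M06-2X/def2-TZVP//B3LYP-D3(BJ)/def2-SVP, in electronic energy in the gas phase, raises the barrier, counted from the minimum at the reactant end of the path, by 8.0 kcal/mol. For the third level, going from B3LYP-D3(BJ)/def2-SVP to ωB97M-V/def2-TZVP//B3LYP-D3(BJ)/def2-SVP, in electronic energy in the gas phase, raises the barrier, counted from the minimum at the reactant end of the path, by 12.1 kcal/mol.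

Now the barriers themselves, with the levels in the same order: the barrier in electronic energy above the minimum at the reactant end of the path in the gas phase, always with the saddle point and the minima on both sides as optimised at B3LYP-D3(BJ)/def2-SVP, comes to 50.0 kcal/mol at B3LYP-D3(BJ)/def2-SVP, 58.0 kcal/mol at M06-2X/def2-TZVP and 62.2 kcal/mol at ωB97M-V/def2-TZVP.

The reaction energies stand apart from the barriers. With the geometry's own level the step has a reaction energy of 22.1 kcal/mol in electronic energy between the minima at the two ends of the path at B3LYP-D3(BJ)/def2-SVP in the gas phase. The first single point yields a reaction energy of 27.8 kcal/mol in electronic energy between the minima at the two ends of the path at M06-2X/def2-TZVP//B3LYP-D3(BJ)/def2-SVP in the gas phase. The second single point yields a reaction energy of 33.5 kcal/mol in electronic energy between the minima at the two ends of the path at ωB97M-V/def2-TZVP//B3LYP-D3(BJ)/def2-SVP in the gas phase.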